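`Oc1c[cH:2][nH:9][cH:4]1`

Let us start with the ring in which the bonds change: at the saddle point the reacting atoms C4, H4 and N9 form a ring of three atoms. We draw the reactant, `Oc1c[cH:2][nH:9][cH:4]1`, a five-membered ring with a hydroxyl group on the carbon next to C4. C4 carries H4, and its other neighbour in the ring is N9, which already bears a hydrogen of its own. On the product side we have `OC1=[C-:4][NH2+:9][CH:2]=C1`. Reading one drawing against the other, C4-H4 breaks and N9-H4 forms. The hydrogen moves from the carbon to the adjacent nitrogen. In the product N9 holds two hydrogens and a formal positive charge, while C4 has no hydrogen and a formal negative charge. Nothing else is added or removed; it is a rearrangement within one molecule.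

The saddle point and the minima on both sides of it are optimised at B3LYP-D3(BJ)/def2-SVP, and each further level is a single point on those geometries. That leaves us with questions for the board. How high is the climb to this three-membered arrangement? How much does the number move when we keep the geometries and change the level? Which way does each change go?

We fix the convention now: barriers are counted from the minimum at the reactant end of the path; unless something else is named they are given in electronic energy, in the gas phase, at B3LYP-D3(BJ)/def2-SVP.

We take the shifts in turn, one level after another. For the level that shares the basis set of the geometry's own, set against B3LYP-D3(BJ)/def2-SVP, B3LYP/def2-SVP//B3LYP-D3(BJ)/def2-SVP moves the barrier, counted from the minimum at the reactant end of the path, by 0.3 kcal/mol, which counts as about the same, both in electronic energy in the gas phase. Then we go to the second level, and there, set against B3LYP-D3(BJ)/def2-SVP, M06-2X/def2-TZVP//B3LYP-D3(BJ)/def2-SVP lowers the barrier, counted from the minimum at the reactant end of the path, by 2.5 kcal/mol, both in electronic energy in the gas phase. For the third level, set against B3LYP-D3(BJ)/def2-SVP, ωB97M-V/def2-TZVP//B3LYP-D3(BJ)/def2-SVP lowers the barrier, counted from the minimum at the reactant end of the path, by 3.5 kcal/mol, both in electronic energy in the gas phase.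

Now we write the barriers themselves beside the drawing, in the same order of levels. The calculation gives a barrier of 86.6 kcal/mol in electronic energy above the minimum at the reactant end of the path at B3LYP/def2-SVP//B3LYP-D3(BJ)/def2-SVP in the gas phase. At the next level it gives a barrier of 83.8 kcal/mol in electronic energy above the minimum at the reactant end of the path at M06-2X/def2-TZVP//B3LYP-D3(BJ)/def2-SVP in the gas phase. For the remaining level we write a barrier of 82.8 kcal/mol in electronic energy above the minimum at the reactant end of the path at ωB97M-V/def2-TZVP//B3LYP-D3(BJ)/def2-SVP in the gas phase.

What about the energy of the charge-separated product against the reactant? For the geometry's own level the calculation gives a reaction energy in electronic energy between the minima at the two ends of the path at B3LYP-D3(BJ)/def2-SVP in the gas phase that comes to 75.8 kcal/mol. Next on the board comes a reaction energy in electronic energy between the minima at the two ends of the path at B3LYP/def2-SVP//B3LYP-D3(BJ)/def2-SVP in the gas phase that comes to 76.2 kcal/mol. Then the calculation gives a reaction energy in electronic energy between the minima at the two ends of the path at M06-2X/def2-TZVP//B3LYP-D3(BJ)/def2-SVP in the gas phase that comes to 71.8 kcal/mol. The remaining entry is a reaction energy in electronic energy between the minima at the two ends of the path at ωB97M-V/def2-TZVP//B3LYP-D3(BJ)/def2-SVP in the gas phase that comes to 70.3 kcal/mol.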